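The forecaster thought first of the bending that one reactant would have to undergo on the way to the product. The step as drawn is `CCC[C:7]#[N+:4][S-:1].C[C:8](C)=[CH2:2]>>CCC[C:7]1=[N:4][S:1][CH2:2][C:8]1(C)C`. As drawn, from left to right, this step is a 1,3-dipolar cycloaddition of a nitrile sulfide to an alkene. Partner A is `CCC[C:7]#[N+:4][S-:1]`, which bears S1, N4 and C7, and partner B is `[CH2:2]=[C:8](C)C`, which bears C2 and C8. In partner A, C7 carries a propyl chain and is joined to N4, and N4 is joined to S1. Partner A has a formal positive charge on N4 and a formal negative charge on S1, and the product has neither. In partner B, C8 carries two methyl groups and C2 is the terminal methylene. C7-C8 forms and S1-C2 forms in the same step. C8-C2 drops to a single bond. C7-N4 is drawn as a triple bond in partner A and as a double bond in the product. The product contains a five-membered ring.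

The forecaster reasoned that bending the chain of C7, N4 and S1 would cost energy and push the barrier up. The forecaster mistakenly thought that the free-energy barrier from the complex should also carry the entropic penalty of bringing the two partners together, most of which is already paid in forming the complex. The two methyl groups on C8 should make C2 the electron-rich end of the alkene. The forecaster judged the sulfur end of partner A to be the softer terminus and mistook it for the more electrophilic one, which in a nitrile sulfide is the carbon. On that mistaken premise, S1-C2 should be the shorter forming bond at the transition state. C7-C8 should stay longer because of the two methyl groups on C8 and the propyl chain on C7. The forecaster expected a strongly exergonic step because two sigma bonds would form at the expense of one pi bond and a weak dipole. The forecaster concluded that the transition state should lie early, with both forming bonds still long relative to their product values.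

The optimised saddle point has a C7-C8 distance of 2.27 Å at the transition state; the forecast of 2.40 Å for C7-C8 came out 0.13 Å too long, which counts as a hit. Across the other gap the structure shows an S1-C2 distance of 2.68 Å. The forecast of 2.35 Å for S1-C2 came out 0.33 Å too short. The ring of the product has a C7-C8 distance of 1.54 Å at the product end of the path and an S1-C2 distance of 1.84 Å.

How far have the bonds come? Bond orders are Wiberg bond orders in the IAO basis and charges are IAO charges, at B3LYP-D3(BJ)/def2-SVP. The two forming bonds carry a bond order of 0.28 for C7-C8 at the transition state and a bond order of 0.29 for S1-C2. The two multiple bonds stand at a bond order of 2.17 for C7-N4 and a bond order of 1.59 for C8-C2. S1-C2 and C7-C8 are about equally far along at the transition state, and the calculation assigns a synchronicity of 1.00 at the transition state. The path has a single stage. The two forming bonds have made 29% of their change in bond order on average at the transition state. The blind forecast that the transition state would be early holds: this is an early transition state. The partners carry a net charge of 0.02 e on partner A at the transition state and a net charge of -0.02 e on partner B at the transition state.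

The energies come next. Unless something else is named, an energy here is a free energy (harmonic, 1 M) at B3LYP-D3(BJ)/def2-TZVP on geometries from B3LYP-D3(BJ)/def2-SVP in the gas phase, and a barrier is counted from the complex of the two partners. Among the frontier orbitals, the gap from the HOMO of partner B to the LUMO of partner A at B3LYP-D3(BJ)/def2-SVP, 6.5 eV, is larger than the gap from the HOMO of partner A to the LUMO of partner B at B3LYP-D3(BJ)/def2-SVP, 6.2 eV. Each partner has to be distorted to reach the saddle point. The electronic distortion energy of partner B at B3LYP-D3(BJ)/def2-SVP in the gas phase, 8.5 kcal/mol, is smaller than that of partner A, 16.4 kcal/mol. Against that cost stands an electronic interaction energy of -16.2 kcal/mol between the two distorted partners at the transition state at B3LYP-D3(BJ)/def2-SVP in the gas phase. The 16.4 kcal/mol of electronic energy to distort partner A, the 8.5 kcal/mol of electronic energy to distort partner B and the electronic interaction energy of -16.2 kcal/mol between them add up to the barrier of 8.7 kcal/mol in electronic energy above the separated molecules at B3LYP-D3(BJ)/def2-SVP in the gas phase. Across the whole step the calculation has a -25.2 kcal/mol reaction energy in free energy (harmonic, 1 M) between the minima at the two ends of the path at B3LYP-D3(BJ)/def2-TZVP//B3LYP-D3(BJ)/def2-SVP in the gas phase. The climb itself comes out as a barrier of 19.5 kcal/mol in free energy (harmonic, 1 M) above the complex of the two partners at B3LYP-D3(BJ)/def2-TZVP//B3LYP-D3(BJ)/def2-SVP in the gas phase; the blind forecast of 22.0 kcal/mol for the barrier in free energy (harmonic, 1 M) above the complex of the two partners at B3LYP-D3(BJ)/def2-TZVP//B3LYP-D3(BJ)/def2-SVP in the gas phase came out 2.5 kcal/mol too high. For steps of this kind the more reliable ωB97M-V/def2-TZVP puts the reaction energy about 11 kcal/mol lower than B3LYP-D3(BJ)/def2-TZVP does, which would make it about -36 kcal/mol in free energy for this step.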